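The reactant `CO[C:3]1=[CH:8][C@@H:9]2[O:1][C:2](=O)[C@H:7]1[CH:4]=[C:10]2C(F)(F)F` contains a six-membered carbon ring, C3, C8, C9, C10, C4 and C7, with two double bonds, C3-C8 and C4-C10. A two-atom bridge spans C7 and C9: C7 carries the carbonyl carbon C2, C9 carries the ring oxygen O1, and C2 and O1 are bonded to each other. The neighbour of C7 in the ring, C3, bears the methoxy group. The neighbour of C9, C10, bears the trifluoromethyl group. The reaction as drawn is `CO[C:3]1=[CH:8][C@H:9]2[C:10](C(F)(F)F)=[CH:4][C@@H:7]1[C:2](=O)[O:1]2>>O=[C:2]=[O:1].CO[c:3]1[cH:7][cH:4][c:10](C(F)(F)F)[cH:9][cH:8]1`. As drawn, from left to right, this step is a retro-Diels-Alder loss of carbon dioxide from the bicyclic adduct of a 2-pyrone and an alkyne. Two bonds break, C7-C2 and C9-O1, and O1-C2 gains double-bond character as the bridge leaves as carbon dioxide. The six-membered ring remains as the benzene ring of `COc1ccc(C(F)(F)F)cc1`. How high is the saddle point between these structures? How does that height depend on the kind of energy quoted, on the level of theory, and on a surrounding continuum? Barriers are counted from the reactant at its lowest located minimum; unless something else is named they are given in electronic energy, in the gas phase, at ωB97M-V/def2-TZVP//B3LYP-D3(BJ)/def2-SVP. On this footing the step has an 18.0 kcal/mol barrier in electronic energy above the reactant at its lowest located minimum at ωB97M-V/def2-TZVP//B3LYP-D3(BJ)/def2-SVP in the gas phase. The next kind of energy counts the zero-point vibrations, and the step then shows a 16.2 kcal/mol barrier in electronic energy with zero-point energy above the reactant at its lowest located minimum at ωB97M-V/def2-TZVP//B3LYP-D3(BJ)/def2-SVP in the gas phase. For enthalpy the step shows a 16.3 kcal/mol barrier in enthalpy above the reactant at its lowest located minimum at ωB97M-V/def2-TZVP//B3LYP-D3(BJ)/def2-SVP in the gas phase. Free energy comes next, with a 16.0 kcal/mol barrier in free energy (harmonic, 1 atm) above the reactant at its lowest located minimum at ωB97M-V/def2-TZVP//B3LYP-D3(BJ)/def2-SVP in the gas phase. In the treatment of low modes after Grimme, the entropy of each vibration lies between that of a harmonic oscillator and that of a free rotor, closer to the rotor the softer the vibration, while zero-point energy and enthalpy stay harmonic. That treatment gives a 16.0 kcal/mol barrier in free energy (low modes after Grimme, 1 atm) above the reactant at its lowest located minimum at ωB97M-V/def2-TZVP//B3LYP-D3(BJ)/def2-SVP in the gas phase. The other standard state gives a 16.0 kcal/mol barrier in free energy (harmonic, 1 M) above the reactant at its lowest located minimum at ωB97M-V/def2-TZVP//B3LYP-D3(BJ)/def2-SVP in the gas phase and a 16.0 kcal/mol barrier in free energy (low modes after Grimme, 1 M) above the reactant at its lowest located minimum at ωB97M-V/def2-TZVP//B3LYP-D3(BJ)/def2-SVP in the gas phase. At the level that supplied the geometries, going from electronic energy to free energy (low modes after Grimme, 1 atm) at B3LYP-D3(BJ)/def2-SVP in the gas phase lowers the barrier, counted from the reactant at its lowest located minimum, by 2.0 kcal/mol. What happens when the geometries stay fixed and the level of theory changes? Keeping the structures of the saddle point and of the minima on both sides as B3LYP-D3(BJ)/def2-SVP gave them, the barrier in electronic energy above the reactant at its lowest located minimum in the gas phase is 13.4 kcal/mol at B3LYP-D3(BJ)/def2-SVP, 12.9 kcal/mol at B3LYP/6-31G(d), 11.4 kcal/mol at B3LYP-D3(BJ)/def2-TZVP, 19.6 kcal/mol at M06-2X/6-31G(d) and 18.0 kcal/mol at ωB97M-V/def2-TZVP. Each of these can be set against the level that supplied the geometries. In electronic energy in the gas phase, the change from B3LYP-D3(BJ)/def2-SVP to B3LYP/6-31G(d)//B3LYP-D3(BJ)/def2-SVP moves the barrier, counted from the reactant at its lowest located minimum, by 0.5 kcal/mol, which counts as about the same. In electronic energy in the gas phase, the change from B3LYP-D3(BJ)/def2-SVP to B3LYP-D3(BJ)/def2-TZVP//B3LYP-D3(BJ)/def2-SVP lowers the barrier, counted from the reactant at its lowest located minimum, by 2.0 kcal/mol. In electronic energy in the gas phase, the change from B3LYP-D3(BJ)/def2-SVP to M06-2X/6-31G(d)//B3LYP-D3(BJ)/def2-SVP raises the barrier, counted from the reactant at its lowest located minimum, by 6.2 kcal/mol. Which way does a surrounding continuum move the barrier? Going from the gas phase to a conductor-like polarizable continuum model of acetonitrile at B3LYP-D3(BJ)/def2-SVP, in electronic energy, lowers the barrier, counted from the reactant at its lowest located minimum, by 2.0 kcal/mol, and going from the gas phase to the SMD (solvation model based on density) continuum model of acetonitrile at B3LYP-D3(BJ)/def2-SVP, in electronic energy, lowers the barrier, counted from the reactant at its lowest located minimum, by 1.8 kcal/mol. Going from the gas phase to a conductor-like polarizable continuum model of toluene at B3LYP-D3(BJ)/def2-SVP, in electronic energy, lowers the barrier, counted from the reactant at its lowest located minimum, by 1.1 kcal/mol, and going from the gas phase to the SMD (solvation model based on density) continuum model of toluene at B3LYP-D3(BJ)/def2-SVP, in electronic energy, moves the barrier, counted from the reactant at its lowest located minimum, by 0.9 kcal/mol, which counts as about the same. The step has a reaction energy in electronic energy between the minima at the two ends of the path at B3LYP-D3(BJ)/def2-SVP in the gas phase that comes to -51.7 kcal/mol. The step also has a reaction energy in electronic energy between the minima at the two ends of the path at ωB97M-V/def2-TZVP//B3LYP-D3(BJ)/def2-SVP in the gas phase that comes to -46.2 kcal/mol.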